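Read as drawn, the diene `[CH2:2]=[CH:6]/[CH:4]=[CH:3]/C` carries a methyl group on C3, while its other terminus, C2, is an unsubstituted methylene end. Between them stand C4 and C6. The partner `C=C[CH:9]=[O:5]` takes part through its carbonyl group, C9 and O5, and the vinyl group on C9 is left untouched. The full change is `C/[CH:3]=[CH:4]/[CH:6]=[CH2:2].C=C[CH:9]=[O:5]>>C=C[C@@H:9]1[CH2:2][CH:6]=[CH:4][C@H:3](C)[O:5]1`.

Two bonds form: C2-C9 forms, and C3-O5 forms. In the diene, C2-C6 drops to a single bond and C4-C3 drops to a single bond, while C6-C4 rises to a double bond. In the carbonyl group, C9-O5 drops to a single bond. The product `C=C[C@@H:9]1[CH2:2][CH:6]=[CH:4][C@H:3](C)[O:5]1` is a six-membered ring that holds one oxygen atom, with the methyl group on C3 and the vinyl group on C9, both on carbons next to O5. At the saddle point the reacting atoms form a ring of six atoms, and its shape is endo.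

The saddle point and the minima on both sides were optimised at B3LYP-D3(BJ)/def2-SVP in the gas phase. Every other level treated here is a single point on those geometries. What remains open can be put as questions. How far does the barrier of this step differ when another level is applied to these geometries? In which direction does each shift go? What does each level give for the reaction energy?

A convention is needed before any answer: energies are given in electronic energy at B3LYP-D3(BJ)/def2-SVP in the gas phase, unless something else is named, and a barrier is counted from the separated molecules.

The shifts come first, beginning with the other basis set for the geometry's own functional. Set against B3LYP-D3(BJ)/def2-SVP, B3LYP-D3(BJ)/6-31G(d)//B3LYP-D3(BJ)/def2-SVP moves the barrier, counted from the separated molecules, by 0.2 kcal/mol, which counts as about the same, both in electronic energy in the gas phase. Next is the second level in the sequence. Set against B3LYP-D3(BJ)/def2-SVP, M06-2X/def2-TZVP//B3LYP-D3(BJ)/def2-SVP raises the barrier, counted from the separated molecules, by 4.5 kcal/mol, both in electronic energy in the gas phase. The third level follows in turn. Set against B3LYP-D3(BJ)/def2-SVP, PBE0-D3(BJ)/def2-TZVP//B3LYP-D3(BJ)/def2-SVP moves the barrier, counted from the separated molecules, by 0.1 kcal/mol, which counts as about the same, both in electronic energy in the gas phase. The sequence closes with the fourth. Set against B3LYP-D3(BJ)/def2-SVP, ωB97X-D/def2-SVP//B3LYP-D3(BJ)/def2-SVP raises the barrier, counted from the separated molecules, by 3.1 kcal/mol, both in electronic energy in the gas phase.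

The barriers themselves stand in the same sequence of levels: on the geometries optimised at B3LYP-D3(BJ)/def2-SVP, the saddle point's and those of the minima on both sides, the barrier in electronic energy above the separated molecules in the gas phase comes to 20.0 kcal/mol at B3LYP-D3(BJ)/def2-SVP, 19.8 kcal/mol at B3LYP-D3(BJ)/6-31G(d), 24.4 kcal/mol at M06-2X/def2-TZVP, 20.1 kcal/mol at PBE0-D3(BJ)/def2-TZVP and 23.1 kcal/mol at ωB97X-D/def2-SVP.

The reaction energies form a separate matter. The geometry's own level yields a -23.2 kcal/mol reaction energy in electronic energy between the separate, relaxed molecules of the two sides at B3LYP-D3(BJ)/def2-SVP in the gas phase. With the other basis set the calculation finds a -22.5 kcal/mol reaction energy in electronic energy between the separate, relaxed molecules of the two sides at B3LYP-D3(BJ)/6-31G(d)//B3LYP-D3(BJ)/def2-SVP in the gas phase. The next single point has a -25.6 kcal/mol reaction energy in electronic energy between the separate, relaxed molecules of the two sides at M06-2X/def2-TZVP//B3LYP-D3(BJ)/def2-SVP in the gas phase. Then comes a -26.8 kcal/mol reaction energy in electronic energy between the separate, relaxed molecules of the two sides at PBE0-D3(BJ)/def2-TZVP//B3LYP-D3(BJ)/def2-SVP in the gas phase. The remaining single point returns a -29.3 kcal/mol reaction energy in electronic energy between the separate, relaxed molecules of the two sides at ωB97X-D/def2-SVP//B3LYP-D3(BJ)/def2-SVP in the gas phase.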